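Look at what sits on the reacting atoms of this step, as drawn: `O=C/[CH:4]=[CH:6]/[C:5](=[O:8])[NH:3]O>>O=C[CH:4]([CH:6]=[C:5]=[O:8])[NH:3]O`. Its class: steps of two public data sets, computed anew, in which bonds between the same elements form, break and change their order in the same pattern.

Let us walk along the reactant, `O=C/[CH:4]=[CH:6]/[C:5](=[O:8])[NH:3]O`, from its nitrogen end. N3 bears one hydrogen and a hydroxyl group, and it is joined to the carbonyl carbon C5. C5 carries O8 as a double-bonded oxygen, and its third neighbour is C6. So what do you have at this end? A hydroxamic acid, with N3 as its nitrogen. C6 and C4 are the two carbons of the alkene, and each bears one hydrogen. C6 carries the carbonyl carbon C5, and C4 carries a formyl group, which takes no part in the bond changes.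

Now count the atoms on each side of the arrow. They are the same atoms, so one molecule rearranges here: nothing is lost and nothing is taken up.

Which bonds change? The bond N3-C5 breaks, and N3-C4 forms as the new bond. In the same step, C6-C4 drops to a single bond and C5-C6 rises to a double bond. What ring do the reacting atoms make at the saddle point? A ring of four atoms: N3, C4, C6 and C5. O8 stands outside that ring, on C5.

And what is new in the product, `[O:8]=[C:5]=[CH:6][CH:4](C=O)[NH:3]O`? C4 now bears N3, with its hydrogen and hydroxyl group still in place, beside the formyl group, C6 and its one hydrogen. C5 now bears two double bonds, one to C6 and one to O8, and that end of the molecule is a ketene.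

On geometries from B3LYP-D3(BJ)/def2-SVP throughout: electronic energies in the gas phase, with barriers from the minimum at the reactant end of the path. The barrier of this step: 63.6 kcal/mol at M06-2X/def2-TZVP; 62.4 kcal/mol at ωB97M-V/def2-TZVP; the move, -1.2 kcal/mol. That move has a median of -1.5 kcal/mol in its class (181 steps computed alike) and runs from -2.2 kcal/mol to -0.9 kcal/mol in eight of ten: this step lies inside that span. The barrier at M06-2X/def2-TZVP with the class's median added came within 0.7 kcal/mol of the barrier at ωB97M-V/def2-TZVP in eight of ten or more of these steps: allow for as much on a next step of the class. For this step too the sum came within the allowance: 62.1 kcal/mol, 0.3 kcal/mol from its barrier at ωB97M-V/def2-TZVP; without the median added the miss is 1.2 kcal/mol; this step is one of the 181 steps counted.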